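`C[C:1](/[CH:2]=[C:7](\C)N)=[C:9](/N)O`

The bonds to deal with are C9-C7, C9-C1, C1-C2 and C7-C2, in this reaction: `C[C:1](/[CH:2]=[C:7](\C)N)=[C:9](/N)O>>C[C:1]1=[CH:2][C:7](C)(N)[C:9]1(N)O`. In this step, as in every member of its class, a carbon-carbon bond forms, a carbon-carbon single bond becomes a double bond and two carbon-carbon double bonds become single bonds; the members are steps that start from one molecule, all from a public data set and recomputed here. The sorting looks at the changing bonds and at which of them share an atom, at nothing beyond in the molecule; the members hold up to 10 non-hydrogen atoms. I read the left side as an open chain of four carbons, C7, C2, C1 and C9, with double bonds at C7-C2 and C9-C1 and a single bond at C1-C2. C7 carries a methyl group and an amino group, C2 one hydrogen, C1 a methyl group, and C9 an amino group and a hydroxyl group. The work is to join the two ends of that chain, C7 and C9. C9-C7 forms as a new carbon-carbon single bond. C9-C1 drops to a single bond, C7-C2 drops to a single bond, and C1-C2 rises to a double bond. Nothing is cut outright: all four changes stay within the same four carbons. At the saddle point the reacting atoms form a ring of four atoms. What is new in the product is a four-membered carbon ring, a cyclobutene, whose one double bond lies between C1 and C2, while C7 and C9 are now saturated ring carbons. Gas phase, electronic energies, barriers from the minimum at the reactant end of the path; the geometries come from B3LYP-D3(BJ)/def2-SVP. From B3LYP/def2-SVP to B3LYP-D3(BJ)/def2-SVP this step's barrier goes from 38.8 kcal/mol to 37.9 kcal/mol: by -0.9 kcal/mol. Among the 388 steps of its class computed alike the median move is -0.5 kcal/mol; between -1.2 kcal/mol and +0.1 kcal/mol lie eight of ten: this step lies inside that span. A small median move, -0.5 kcal/mol: the allowance is what to mind; what carries over to a next step computed alike is the barrier at B3LYP/def2-SVP plus the class's median, with an allowance of 0.7 kcal/mol, as an estimate of the barrier at B3LYP-D3(BJ)/def2-SVP: it held in eight of ten or more of these steps. Taken as it is, this step's barrier at B3LYP/def2-SVP misses the one at B3LYP-D3(BJ)/def2-SVP by 0.9 kcal/mol; the class's median added gives a sum of 38.3 kcal/mol, 0.4 kcal/mol away: within the allowance. The 388 steps counted include this step.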